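The first thought on seeing these structures would be of a diene and a bromine-bearing vinyl unit, held within reach of each other by a short tether. The step in question is `Br[C:3](COC/[CH:7]=[CH:8]/[CH:2]=[CH2:5])=[CH2:4]>>Br[C@:3]12COC[C@H:7]1[CH:8]=[CH:2][CH2:5][CH2:4]2`. The step drawn here, read from left to right, is an intramolecular Diels-Alder reaction.

Read from the drawing, the diene runs through C7, C8, C2 and C5, with C5 a terminal methylene and C7 carrying the tether. The vinyl unit is C3 and C4: C3 bears the bromine and the tether, and C4 is a terminal methylene. The tether itself is a methylene, an ether oxygen and a second methylene, and it links C3 to C7. Two bonds form, C5-C4 and C7-C3. In the drawing C2-C8 rises to a double bond, while C8-C7, C5-C2 and C4-C3 each drop to a single bond. The product is a bicycle: a five-membered ring containing the ether oxygen shares an edge with a six-membered carbocycle, and the bromine stands on a ring-fusion carbon.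

The forecaster reasoned that the two new bonds should differ in length at the transition state. It expected C7-C3 to be the long one, since two substituted carbons would meet there and C3 would become quaternary. It thought too that bromine could delocalize developing charge or radical character at C3, and that this should keep the bond long. The forecaster expected C5-C4 to be the short one, since it would join two unsubstituted terminal methylenes with nothing in the way. The forecaster judged the bromine a weak activator of the vinyl unit. It reasoned that the intramolecular link would remove the alignment cost of bringing the two units together, and from these two points it inferred a definite height for the barrier. The forecaster pictured the reacting double bonds as still largely intact and the diene as only partly flattened at the transition state. It concluded that the transition state would be central.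

In the calculation the path runs in one stage, and the saddle point has a single imaginary frequency of 482i cm-1. Between the two terminal methylene carbons the optimised structure has C5-C4 measuring 2.17 Å at the transition state. The forecast of 2.15 Å for C5-C4 turned out 0.02 Å too short, which counts as a hit. Between the two carbons that carry the tether the computed saddle point has C7-C3 measuring 2.34 Å. The forecast of 2.45 Å for C7-C3 turned out 0.11 Å too long, which counts as a hit. For scale, the finished bonds stand at C5-C4 measuring 1.53 Å at the product end of the path and C7-C3 measuring 1.54 Å. Of the stretching of the two forming bonds in the imaginary mode, C5-C4 makes up 61%.

How far the bonds have come is a question of bond order, and by bond order is meant the Wiberg bond order in the IAO basis, by charge the IAO charge. The two new bonds stand at a C5-C4 bond order of 0.41 at the transition state and a C7-C3 bond order of 0.29. The two forming bonds have made 35% of their change in bond order on average. Within the diene unit the calculation has a C2-C8 bond order of 1.37 beside a C5-C2 bond order of 1.48 and a C8-C7 bond order of 1.52. Within the vinyl unit the optimised structure has a C4-C3 bond order of 1.51. One figure for the pair of new bonds is a synchronicity of 0.83 at the transition state. On the place of the saddle point along the path, the blind forecast that the transition state would be central does not hold: the transition state is early.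

The energies remain. What follows is electronic energy at B3LYP-D3(BJ)/def2-SVP in the gas phase, with each barrier counted from the reactant at its lowest located minimum, wherever nothing else is named. The step as a whole comes with a reaction energy of -38.3 kcal/mol in electronic energy between the reactant and the product, each at its lowest located minimum at B3LYP-D3(BJ)/def2-SVP in the gas phase. For the height of the saddle point the calculation yields a barrier that comes to 20.5 kcal/mol in electronic energy above the reactant at its lowest located minimum at B3LYP-D3(BJ)/def2-SVP in the gas phase. The blind forecast of 24.0 kcal/mol for the barrier in electronic energy above the reactant at its lowest located minimum at B3LYP-D3(BJ)/def2-SVP in the gas phase turned out 3.5 kcal/mol too high.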